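`CO[C:8](=[O:7])[CH-:4][N+:3]#[C:1]C(F)F`

A: C1-O7 is the one new bond in `CO[C:8](=[O:7])[CH-:4][N+:3]#[C:1]C(F)F>>CO[c:8]1[o:7][c:1](C(F)F)[n:3][cH:4]1`, and the drawing breaks no bond. On the left C1-N3 is drawn triple, C8-O7 double and C4-C8 single; on the right each of these is a ring bond. C1 carries the difluoromethyl group, and C8 keeps its methoxy group. C4 carries the formal minus charge and N3 the formal plus; the product is drawn with neither. The product is a five-membered ring.

A: The step drawn here, read from left to right, is a ring closure of a C-acyl nitrile ylide to an oxazole.

B: Then how high is the barrier to that step? And what does "the barrier" name: which kind of energy, counted from where?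

A: Start with the convention. Unless something else is named, an energy here is an electronic energy at ωB97M-V/def2-TZVP on geometries from B3LYP-D3(BJ)/def2-SVP in the gas phase and a barrier is counted from the reactant at its lowest located minimum. On that footing the calculation gives the step a barrier of 7.6 kcal/mol above the reactant at its lowest located minimum, in electronic energy at ωB97M-V/def2-TZVP//B3LYP-D3(BJ)/def2-SVP in the gas phase.

B: That is the bare electronic energy. What comes next, term by term?

A: Zero-point energy is the vibrational energy that a molecule keeps even in its vibrational ground state. With that term the step shows a barrier of 7.6 kcal/mol above the reactant at its lowest located minimum, in electronic energy with zero-point energy at ωB97M-V/def2-TZVP//B3LYP-D3(BJ)/def2-SVP in the gas phase.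

B: And at the geometry level?

A: At B3LYP-D3(BJ)/def2-SVP in the gas phase, electronic energy with zero-point energy in place of electronic energy moves the barrier, counted from the reactant at its lowest located minimum, by 0.0 kcal/mol: the two values count as about the same.

B: Enthalpy next?

A: Enthalpy brings a barrier of 7.0 kcal/mol above the reactant at its lowest located minimum, in enthalpy at ωB97M-V/def2-TZVP//B3LYP-D3(BJ)/def2-SVP in the gas phase. At B3LYP-D3(BJ)/def2-SVP in the gas phase, enthalpy in place of electronic energy moves the barrier, counted from the reactant at its lowest located minimum, by 0.6 kcal/mol: the two values count as about the same.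

B: And the harmonic free energy?

A: The computed value is a barrier of 8.9 kcal/mol above the reactant at its lowest located minimum, in free energy (harmonic, 1 atm) at ωB97M-V/def2-TZVP//B3LYP-D3(BJ)/def2-SVP in the gas phase. At B3LYP-D3(BJ)/def2-SVP in the gas phase, free energy (harmonic, 1 atm) in place of electronic energy raises the barrier, counted from the reactant at its lowest located minimum, by 1.3 kcal/mol.

B: How does the treatment of low modes enter?

A: Treated after Grimme, the low modes give a barrier of 8.4 kcal/mol above the reactant at its lowest located minimum, in free energy (low modes after Grimme, 1 atm) at ωB97M-V/def2-TZVP//B3LYP-D3(BJ)/def2-SVP in the gas phase. At B3LYP-D3(BJ)/def2-SVP in the gas phase, free energy (low modes after Grimme, 1 atm) in place of electronic energy moves the barrier, counted from the reactant at its lowest located minimum, by 0.8 kcal/mol: the two values count as about the same.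

B: What about the standard state?

A: In the harmonic treatment the molar standard state gives a barrier of 8.9 kcal/mol above the reactant at its lowest located minimum, in free energy (harmonic, 1 M) at ωB97M-V/def2-TZVP//B3LYP-D3(BJ)/def2-SVP in the gas phase. With low modes after Grimme it gives a barrier of 8.4 kcal/mol above the reactant at its lowest located minimum, in free energy (low modes after Grimme, 1 M) at ωB97M-V/def2-TZVP//B3LYP-D3(BJ)/def2-SVP in the gas phase.

B: Is there another place to start the count?

A: Every barrier so far uses the zero named at the outset. A second starting point is the minimum at the reactant end of the path. The same saddle point carries a barrier of 7.7 kcal/mol above the minimum at the reactant end of the path, in electronic energy at ωB97M-V/def2-TZVP//B3LYP-D3(BJ)/def2-SVP in the gas phase.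

B: Where does the step lead?

A: The step has a reaction energy of -27.2 kcal/mol between the minima at the two ends of the path, in electronic energy at ωB97M-V/def2-TZVP//B3LYP-D3(BJ)/def2-SVP in the gas phase. It also has a reaction energy of -21.3 kcal/mol between the minima at the two ends of the path, in electronic energy at B3LYP-D3(BJ)/def2-SVP in the gas phase.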